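Student: Which bonds change in `N#Cc1ccc(/[CH:5]=[CH:1]/[CH2:4][O:9][C:6]#[N:2])cc1>>N#Cc1ccc([C@@H:5]([N:2]=[C:6]=[O:9])[CH:1]=[CH2:4])cc1`, and what barrier does the calculation give for this step?

Tutor: The bond N2-C5 has to form and the bond O9-C4 has to break. The step drawn here, read from left to right, is a [3,3]-sigmatropic rearrangement of an allylic cyanate or thiocyanate to an isocyanate or isothiocyanate.

Let us read the reactant, `[N:2]#[C:6][O:9][CH2:4]/[CH:1]=[CH:5]/c1ccc(C#N)cc1`, from the benzene ring outward. The ring has six carbons and carries two groups opposite each other: a cyano group, whose bonds stay as drawn, and a three-carbon chain. The chain is joined to the ring through C5. C5 bears one hydrogen and is double-bonded to C1, which also bears one hydrogen, and this double bond is drawn trans. C1 is joined to the methylene carbon C4. C4 bears O9, O9 bears C6, and C6 is triple-bonded to the terminal nitrogen N2. So the reacting atoms run in an unbranched line from C5 through C1, C4, O9 and C6 to N2, and the two ends of that line, C5 and N2, are the atoms that have to meet. At the saddle point the reacting atoms form a ring of six atoms.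

Four bonds of that line change their order in the same step. C4-C1 rises to a double bond, and C1-C5 drops to a single bond. C6-O9 rises to a double bond, and N2-C6 drops to a double bond.

The product, `[CH2:4]=[CH:1][C@H:5]([N:2]=[C:6]=[O:9])c1ccc(C#N)cc1`, has a new carbon-nitrogen bond at C5. C5 now bears a hydrogen, the aryl ring, the isocyanate nitrogen N2 and a vinyl group made of C1 and C4, and it is a stereocentre, drawn in one configuration. O9 is now the terminal atom of the isocyanate group.

Geometries from B3LYP-D3(BJ)/def2-SVP; on them electronic energies in the gas phase, barriers from the reactant at its lowest located minimum. This step's barrier reads 13.6 kcal/mol at B3LYP-D3(BJ)/def2-SVP and 18.5 kcal/mol at ωB97M-V/def2-TZVP, a move by +4.9 kcal/mol. The 165 steps of its class computed alike show +5.1 kcal/mol in the median for that change, eight of ten between +4.1 kcal/mol and +6.9 kcal/mol: this step lies inside that span. Add the class's median to a barrier at B3LYP-D3(BJ)/def2-SVP: in eight of ten or more of these steps the sum lay within 1.8 kcal/mol of the barrier at ωB97M-V/def2-TZVP; on a next step of the class allow for as much. For this step the sum is 18.7 kcal/mol and the barrier at ωB97M-V/def2-TZVP 18.5 kcal/mol: 0.2 kcal/mol apart, within the allowance.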